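The forecaster thought first of a three-membered lactone ring that should open readily. The reactant is `O=[C:3]1O[C:2]1(O)[CH2:7][O:4]O` and the product is `O=[C:3](O[C:2](O)=[CH2:7])[O:4]O`. As drawn, C3 is the carbonyl carbon of the three-membered ring, and C2 is the ring carbon next to it. C2 carries a hydroxyl group and the methylene carbon C7. C7 is bonded to O4, and O4 belongs to a hydroperoxide group. Between the two drawings C2-C3 breaks, C7-O4 breaks, and C3-O4 forms. C2-C7 rises to a double bond. The four reacting atoms C3, C2, C7 and O4 make up a ring of four atoms at the transition state.

The forecaster reasoned that opening the small ring should help the step. It reasoned that C3 would then be ready to accept O4. The hydroxyl group on C2 was expected to stabilise positive charge growing at C2 as the ring bond lengthens. The forecaster judged the peroxide oxygen to be a weak bond partner for C7. Against these helps, the forecaster thought a shift through a four-membered arrangement would be geometrically awkward. The forecaster concluded that the barrier should come out below that of an unassisted shift of this kind. On the geometry, the forecaster expected the ring bond C2-C3 to be well stretched at the transition state. It expected C7-O4 to be stretched by a smaller amount. The forecaster pictured bond breaking and bond making as roughly balanced, so it expected a central transition state.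

Bond orders (Wiberg, IAO basis) and IAO charges are ours, at B3LYP-D3(BJ)/def2-SVP on the geometries of the RGD1 data set. The saddle point and the energies are that set's own: electronic energies at B3LYP-D3/TZVP in the gas phase, each side as the set optimised it. The set assigned the saddle point to this reaction with a trained classifier, and it reports no path followed from it at a DFT level.

The geometry of the saddle point comes next. The calculation gives 1.65 Å for C3-O4 and 1.62 Å for C2-C3 and 2.02 Å for C7-O4 at the transition state. The bond orders describe the same picture from another side, and here the calculation gives a C3-O4 bond order of 0.59 beside a C2-C7 bond order of 1.26. For the two breaking bonds, the bond order of C7-O4 at the transition state, 0.37, is smaller than that of C2-C3, 0.56. Each bond's share of its change between the reactant and the product can be read as well: C2-C3 has made 37% of its change in bond order at the transition state, and C7-O4 has made 62% of its change in bond order. On these two bonds: C7-O4 is further along than C2-C3 at the transition state. The forecaster's guess that C7-O4 would be stretched less than C2-C3 does not hold. For the forming bond, C3-O4 has made 55% of its change in bond order at the transition state. Over the whole set, on average the three forming and breaking bonds stand at 51% of their change in bond order. The charges on the ring of four atoms are the remaining feature of this picture. The calculation places 0.60 e on C3 and 0.26 e on C2. On the other two atoms it places -0.11 e on C7 and -0.23 e on O4.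

With the geometry in hand, the question is how high this saddle point stands. The calculation gives a 65.1 kcal/mol barrier above the reactant. For the balance between the two sides it gives a -22.9 kcal/mol reaction energy. For the back reaction it gives a reverse barrier above the product that comes to 88.0 kcal/mol.

The verdicts can now be taken item by item. On the ring bond: the blind forecast of 2.05 Å for C2-C3 at the transition state came out 0.43 Å too long. On the bond from the methylene carbon to the peroxide oxygen: the forecast of 1.90 Å for C7-O4 came out 0.12 Å too short, which counts as a hit. On the position of the transition state: the blind forecast that the transition state would be central holds: this is a central transition state. On the height of the barrier: the blind forecast of 36.0 kcal/mol for the barrier came out 29.1 kcal/mol too low.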